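In `CC(=O)[N:7]([NH2:8])[CH:6](C)[C:3](=O)O>>[H]/[N:8]=[N+:7](/C(C)=O)[CH-:6]C.O=[CH:3]O`, C3-H8 forms, C6-C3 breaks and N8-H8 breaks. A class here gathers steps in which the same bonds change; in this step a carbon-hydrogen bond forms, a carbon-carbon bond breaks, a hydrogen-nitrogen bond breaks and a nitrogen-nitrogen single bond becomes a double bond; its fellow members are steps that start from one molecule, from a public data set, recomputed here. Of a structure only the changing bonds, and which of them have an atom in common, decide on membership; 10 non-hydrogen atoms is the largest member's size.

What are you looking at on the left? One molecule, a carboxylic acid whose carboxyl carbon C3 is bonded to C6. Besides C3, C6 carries a methyl group, one hydrogen and N7. And N7? It has three neighbours: C6, N8 and the carbonyl carbon of an acetyl group, so you are looking at an amide nitrogen with a second nitrogen on it. N8 is an amino nitrogen with two hydrogens, and H8 is one of that pair. Now ask which atoms the changing bonds share. The hydrogen H8 leaves N8 and lands on C3, the atom that parts from C6. What do you find on the right? Two molecules. C3 now bears the former H8, a doubly bonded oxygen and a hydroxyl group, and that small molecule is formic acid. In the other product N8 bears one hydrogen and is doubly bonded to N7. N7 carries a formal positive charge, and C6, now with a methyl group, one hydrogen and N7 around it, carries a formal negative charge. The two charges sit on neighbouring atoms, so that product is neutral overall.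

The geometries come from B3LYP-D3(BJ)/def2-SVP; the barriers, electronic energies in the gas phase, count from the minimum at the reactant end of the path. This step's barrier is 69.5 kcal/mol at B3LYP/def2-SVP and 68.5 kcal/mol at B3LYP-D3(BJ)/def2-SVP: it moves by -1.0 kcal/mol. Its class, 57 steps computed alike, has a median of -0.4 kcal/mol for that change, with eight of ten from -0.9 kcal/mol to +0.3 kcal/mol: this step lies under the lower end of that span. The class's median move is small, -0.4 kcal/mol, so it is the allowance that counts; what carries over to a next step computed alike is the barrier at B3LYP/def2-SVP plus the class's median, with an allowance of 0.7 kcal/mol, as an estimate of the barrier at B3LYP-D3(BJ)/def2-SVP: the sum lay that near in eight of ten or more of the steps counted. Taken as it is, this step's barrier at B3LYP/def2-SVP misses the one at B3LYP-D3(BJ)/def2-SVP by 1.0 kcal/mol; the class's median added gives a sum of 69.1 kcal/mol, 0.6 kcal/mol away: within the allowance; the allowance is the greater distance from the median to an end of the span, so a step past the end nearer the median may still lie within it. This step is itself among the 57 steps counted.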